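Start at the reactant end of the path, where every bond still stands as it is drawn on the left of this scheme: `CC[C:3](C(=O)OC)=[N+:2]=[N-:1].C[C:9]#[C:5]Br>>CC[C@:3]1(C(=O)OC)[N:2]=[N:1][C:5](Br)=[C:9]1C`. Two molecules stand on that left side. The diazo compound `CC[C:3](C(=O)OC)=[N+:2]=[N-:1]` carries its three reacting atoms in a row, C3, N2 and N1, with a formal plus charge on N2 and a formal minus charge on N1. The alkyne `C[C:9]#[C:5]Br` brings two reacting atoms, C9 and C5, joined by a triple bond.

The step drawn here, read from left to right, is a 1,3-dipolar cycloaddition of a diazo compound to an alkyne.

Take the diazo carbon. C3 bears an ethyl group and a methyl ester group, and the ester is attached through its carbonyl carbon, so a carbonyl group stands right next to this reacting atom. N2 and N1 bear no groups at all. On the alkyne, C9 bears a methyl group and C5 bears a bromine atom, so each end of the triple bond has one substituent, and the two substituents differ.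

Two bonds form. C3-C9 joins the diazo carbon to the alkyne carbon with the methyl group, and N1-C5 joins the end nitrogen to the alkyne carbon with the bromine. Nothing in the drawing breaks outright, and no atom leaves: every atom of both molecules ends up in the one product. C3-N2 drops to a single bond. C9-C5 goes from a triple bond to a double bond. N2-N1 is drawn as a double bond on both sides of the scheme.

Now read the right side, atom by atom. The product `CC[C@:3]1(C(=O)OC)[N:2]=[N:1][C:5](Br)=[C:9]1C` is a ring of five atoms, running C3, N2, N1, C5, C9 and back to C3, and it is drawn with no formal charges. The ring holds a nitrogen-nitrogen double bond and a carbon-carbon double bond. C3 now has four single bonds, to the ethyl group, the ester group, N2 and C9, and it is drawn as a stereocentre of one hand. The bromine atom stays on C5 and the methyl group stays on C9, both on the ring's carbon-carbon double bond.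

Between the two ends of the path lies the saddle point, where the five reacting atoms C3, N2, N1, C5 and C9 form a ring, with the ester's carbonyl group turned s-trans to the C3-N2 bond.

Energies are electronic, at B3LYP-D3(BJ)/def2-SVP in the gas phase, counted from the complex of the two partners; how far a bond has come means the share made of its change in Wiberg bond order between the path's two ends. The barrier comes to 22.6 kcal/mol, the reaction energy to -41.4 kcal/mol. At the saddle point C3-C9 measures 2.34 Å (bond order 0.26) and N1-C5 measures 2.23 Å (bond order 0.28). 26%: so far, on the mean, the two forming bonds have come at the saddle point; over 233 steps of the class, computed alike, the median is 27%, and the middle eight tenths run from 23% to 30%: this step lies inside that span. Of these steps the half with a reaction energy of -44.0 kcal/mol or under has its saddle points at a median of 25%, the other half at 28%: in this class the bonds have come less far at the saddle points of the more downhill steps; this step is of the less downhill half. Three classes computed alike, in the order of their median reaction energies, each with that median and with the median of how far the bonds have come at its saddle points: this step's own class, 233 steps: -44.0 kcal/mol, 27%; 162 steps of the kind a [3,3]-sigmatropic rearrangement of an allylic cyanate or thiocyanate to an isocyanate or isothiocyanate: -29.8 kcal/mol, 38%; 210 steps of the kind an electrocyclic ring opening of a cyclobutene: -9.5 kcal/mol, 45%. In this step's class the bonds have come within 4 points of the class's median in eight of ten or more of the steps: so much to allow for on a next step of the class; less far the more downhill that next step is.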